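Which groups sit on the reacting atoms? In `F/[C:3]([CH:9]=[CH2:2])=[CH:8]\CCC/[CH:6]=[CH:4]/F>>F[C:3]1=[CH:9][CH2:2][C@@H:4](F)[C@@H:6]2CCC[C@H:8]12` one fluorine stands on C3 and the other on C4. C3 also bears a vinyl unit, C9 with C2 at its end, and is double-bonded to C8. A chain of three methylene groups links C8 to C6, and C6 is double-bonded to C4.

As drawn, from left to right, this step is an intramolecular Diels-Alder reaction.

What has to change? Two bonds form, C2-C4 and C8-C6. C9-C3 rises to a double bond. C2-C9 drops to a single bond, C3-C8 drops to a single bond, and C4-C6 drops to a single bond. The drawn product holds a six-membered ring fused to a five-membered ring. In the calculated transition state the ring fusion is cis.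

How high should the climb be? The forecaster judged both fluorines to be weak perturbations, and it expected a barrier close to that of a plain hydrocarbon. The forecaster reasoned that the tether should help through preorganization, and that the twisting needed to align the alkene over the diene should raise the barrier slightly. As for the end of the path, the forecaster reasoned that trading two pi bonds for two sigma bonds should release energy. It expected a further gain from moving a fluorine from a trigonal to a tetrahedral carbon, and it expected the new five-membered ring to take some of that back.

A sceptic must first ask what any such number refers to. Unless something else is named, an energy here is an electronic energy at ωB97M-V/def2-TZVP on geometries from B3LYP-D3(BJ)/def2-SVP in the gas phase and a barrier is counted from the reactant at its lowest located minimum.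

How high, then, is the saddle point? The calculation finds a barrier that comes to 30.8 kcal/mol above the reactant at its lowest located minimum, in electronic energy at ωB97M-V/def2-TZVP//B3LYP-D3(BJ)/def2-SVP in the gas phase. The blind forecast of 25.0 kcal/mol for the barrier in electronic energy above the reactant at its lowest located minimum at ωB97M-V/def2-TZVP//B3LYP-D3(BJ)/def2-SVP in the gas phase proved 5.8 kcal/mol too low.

What happens to that figure once vibrations count? Zero-point energy brings in a barrier that comes to 31.3 kcal/mol above the reactant at its lowest located minimum, in electronic energy with zero-point energy at ωB97M-V/def2-TZVP//B3LYP-D3(BJ)/def2-SVP in the gas phase. For enthalpy, the calculation reports a barrier that comes to 29.9 kcal/mol above the reactant at its lowest located minimum, in enthalpy at ωB97M-V/def2-TZVP//B3LYP-D3(BJ)/def2-SVP in the gas phase. Free energy comes next, with a barrier that comes to 34.6 kcal/mol above the reactant at its lowest located minimum, in free energy (harmonic, 1 atm) at ωB97M-V/def2-TZVP//B3LYP-D3(BJ)/def2-SVP in the gas phase.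

Can the soft vibrations be trusted as harmonic? The treatment of low modes after Grimme places each vibration's entropy between that of a harmonic oscillator and that of a free rotor, closer to the rotor the softer the vibration, while zero-point energy and enthalpy stay harmonic. This treatment yields a barrier that comes to 33.5 kcal/mol above the reactant at its lowest located minimum, in free energy (low modes after Grimme, 1 atm) at ωB97M-V/def2-TZVP//B3LYP-D3(BJ)/def2-SVP in the gas phase.

What of the standard state? The molar choice gives a barrier that comes to 34.6 kcal/mol above the reactant at its lowest located minimum, in free energy (harmonic, 1 M) at ωB97M-V/def2-TZVP//B3LYP-D3(BJ)/def2-SVP in the gas phase. With low modes after Grimme, the same choice brings a barrier that comes to 33.5 kcal/mol above the reactant at its lowest located minimum, in free energy (low modes after Grimme, 1 M) at ωB97M-V/def2-TZVP//B3LYP-D3(BJ)/def2-SVP in the gas phase.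

Where does the step lead? The path ends with a reaction energy of -44.6 kcal/mol between the minima at the two ends of the path, in electronic energy at ωB97M-V/def2-TZVP//B3LYP-D3(BJ)/def2-SVP in the gas phase. It also shows a reaction energy of -40.4 kcal/mol between the minima at the two ends of the path, in electronic energy at B3LYP-D3(BJ)/def2-SVP in the gas phase. The step has a reaction energy of -41.8 kcal/mol between the reactant and the product, each at its lowest located minimum, in electronic energy at ωB97M-V/def2-TZVP//B3LYP-D3(BJ)/def2-SVP in the gas phase. The blind forecast of -40.0 kcal/mol for the reaction energy in electronic energy between the reactant and the product, each at its lowest located minimum at ωB97M-V/def2-TZVP//B3LYP-D3(BJ)/def2-SVP in the gas phase proved 1.8 kcal/mol too high, which counts as a hit.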